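`[CH3:8][N:2]1[CH2:7][CH2:5][N:1](/[C:9](=N\Nc2cc3c(c(cc(-c4ccccc4)o3)=O)cc2)[C:4](C)=O)[CH2:6][CH2:3]1`

The part that moves is the ring C6-C3-N2-C7-C5-N1, a piperazine with the methyl carbon C8 on N2 and the hydrazone carbon C9 on N1. C9 also bears the acetyl carbon C4, and a hydrazone link runs from C9 out to the chromone ring system, which carries a phenyl group.

`[CH3:8][N:2]1[CH2:7][CH2:5][N:1](/[C:9](=N\Nc2cc3c(c(cc(-c4ccccc4)o3)=O)cc2)[C:4](C)=O)[CH2:6][CH2:3]1`

The step is a piperazine ring leaving its chair. The chair is the one in which C8 on N2 is equatorial. The energies and geometries were computed with OrbMol v2 (a neural network potential).

The forecaster reasoned that each ring nitrogen took the place of a carbon with its axial hydrogens, which cut eclipsing and cross-ring contacts and pointed to a slightly cheaper twist, though the shorter carbon-nitrogen bonds and the eclipsing around C5-C7 and C3-C6 kept the estimate near the carbon parent. At N2 the methyl group was taken to stay pseudo-equatorial without inversion, while the lone pair there lost its clean anti arrangement with neighbouring bonds. The forecaster also saw the lone pairs on N1 and N2 drawing together across the ring in the twist-boat, at a small cost. N1, partly flattened by donation into the carbon-nitrogen double bond, was judged to soften the ring torsions and trim the transition state a little, although crowding twisted C9 and limited that donation. The substituted C9 was thought to press on the hydrogens of C5 and C6, with the twist-boat perhaps giving some relief. The chromone and phenyl parts were set aside as spectators. The forecast therefore settled near the parent ring for the barrier, with the twist-boat well above the chair and a short way back.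

The ring sets out as a chair and finishes as a twist-boat. A turn about C9-N1 comes with the motion. At the saddle point the twist about C9-N1 (zero when flat) comes to about 80°. The potential was built to copy ωB97M-V/def2-TZVPD. The angle sum at N1 moves from about 355° through 351° in the transition state to about 350°. Values are gas-phase electronic energy, counted from the starting form, unless said otherwise. The step carries a barrier of 8.5 kcal/mol in electronic energy. The barrier rests on one starting conformer. The guess for the barrier in electronic energy, 10.0 kcal/mol, lay 1.5 kcal/mol too high. The second minimum sits 4.5 kcal/mol above the first in electronic energy. For the end minus the start in electronic energy the forecast stood at 5.5 kcal/mol, 1.0 kcal/mol too high. The twist-boat faces 4.0 kcal/mol in electronic energy for the reverse step. With thermal terms added, the step has a free energy barrier of 7.8 kcal/mol at 298 K (low modes after Grimme). In free energy at 298 K the end lies at 4.0 kcal/mol against the start. The step stops before the opposite chair, which was not computed.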